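The question is which bonds change in the step `C[C@@H:4]1[CH:7]=[C:2](OC(F)(F)F)[CH2:3][N:5]=[N:9]1>>C/[CH:4]=[CH:7]\[C:2](OC(F)(F)F)=[CH2:3].[N:5]#[N:9]` and what the calculation makes of its barrier. C4, a stereocentre, carries a methyl group and one hydrogen and is bonded to N9; C3, a methylene carbon, is bonded to N5 and to C2, which carries a trifluoromethoxy group through its oxygen; C7, with one hydrogen, stands between C4 and C2. As drawn, from left to right, this step is a retro-Diels-Alder loss of dinitrogen from a 3,6-dihydropyridazine to a diene. The reactant is a six-membered ring of four carbons and two nitrogens, with double bonds at N5-N9 and C7-C2. Two bonds break, C4-N9 and C3-N5. N5 and N9 leave as dinitrogen, in which N5-N9 is a triple bond. C7-C2 drops to a single bond. C4-C7 rises to a double bond, and C2-C3 rises to a double bond. The other product is an open-chain diene whose four chain carbons run C4, C7, C2, C3. In it C3 is the methylene end, and C4 is the end that bears the methyl group, cis to C2 across C4-C7 as drawn; C4 is no stereocentre any more. Every barrier here is an electronic energy at B3LYP-D3(BJ)/def2-SVP; as its zero a barrier has the reactant at its lowest located minimum; a solvent model enters by single points alone, on the geometries optimised in the gas phase. In the gas phase this step's barrier is 12.4 kcal/mol; in a conductor-like polarizable continuum model of acetonitrile it is 13.9 kcal/mol: a change of +1.5 kcal/mol. Taking the 345 counted steps of the class together, the same change of medium shifts the barrier by +1.9 kcal/mol in the median, and by +0.8 kcal/mol to +2.3 kcal/mol in eight of ten; this step, itself counted, lies within that span. When a further step of the class is taken up, the barrier in the conductor-like model of acetonitrile is estimated as the one in the gas phase plus 1.9 kcal/mol, plus or minus 1.1 kcal/mol, the farthest that the span runs from its median; the margin is on the shift alone, not on how true the continuum model is; with 1.1 kcal/mol of margin on 1.9 kcal/mol, eight cases of ten share the sign of the shift, while its size runs from +0.8 kcal/mol to +2.3 kcal/mol. With this step's own numbers the rule reads 12.4 kcal/mol plus 1.9 kcal/mol, or 14.3 kcal/mol; the calculation in the conductor-like model of acetonitrile gives 13.9 kcal/mol, so that 0.4 kcal/mol lies between the two, inside the margin; with nothing added the gap would be 1.5 kcal/mol.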